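Which bonds does the step below make, and where does the step stand in its class? In `C[Si](C)(C)[CH:5]=[N+:4]=[N-:3].CC(=O)[C:9]#[CH:7]>>CC(=O)[C:9]1=[CH:7][N:3]=[N:4][C@@H:5]1[Si](C)(C)C`, a trimethylsilyl group and one hydrogen sit on C5, the carbon end of the diazo chain C5, N4, N3, while an acetyl group sits on C9 and one hydrogen sits on C7, the two carbons of the alkyne. As drawn, from left to right, this step is a 1,3-dipolar cycloaddition of a diazo compound to an alkyne.

The left side holds two separate molecules: trimethylsilyldiazomethane, with a positive formal charge on N4 and a negative one on N3, and the terminal alkyne, which is also a methyl ketone. The right side holds one neutral cyclic molecule. Two bonds are new there: C5-C9 forms between the two carbon ends, and N3-C7 forms between the terminal nitrogen and the terminal alkyne carbon. The ring has five atoms, in the sequence C5, C9, C7, N3, N4. C5-N4, a double bond on the left, drops to a single bond. C9-C7, a triple bond on the left, is a double bond on the right. Both formal charges are gone. C5 has four different neighbours on the right, namely silicon, hydrogen, N4 and C9, and the product is drawn as one stereoisomer at this centre.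

Reaction energies are differences between the separate, relaxed molecules of the two sides; electronic energies in the gas phase are used throughout; both levels are run on one set of geometries, from B3LYP-D3(BJ)/def2-SVP. For this step the calculation gives a reaction energy of -61.6 kcal/mol at B3LYP-D3(BJ)/def2-SVP and of -54.6 kcal/mol at B3LYP-D3(BJ)/def2-TZVP: the reaction energy shifts by +7.0 kcal/mol. Within the class, over 479 counted steps, the shift has a median of +5.4 kcal/mol, eight of ten from +4.5 kcal/mol to +7.5 kcal/mol; among those counted, this step lies inside that span. With a further step of this class in hand, add 5.4 kcal/mol to the value at B3LYP-D3(BJ)/def2-SVP, and the result estimates its reaction energy at B3LYP-D3(BJ)/def2-TZVP, usually to within 2.1 kcal/mol, as far as that span reaches from the median; that margin is on the change of level alone. For this step the rule yields -61.6 kcal/mol plus 5.4 kcal/mol, that is -56.2 kcal/mol, where B3LYP-D3(BJ)/def2-TZVP gives -54.6 kcal/mol; the difference, 1.6 kcal/mol, is inside the margin.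

How often such an estimate holds was counted on some computed cases of the class; for further cases it may hold less often.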